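What can we say about this barrier before anything is computed for this molecule? Let us put the structures on the board and read them slowly.

Our reactant is `CC(C)N(C)NO`, and with labels on the reacting atoms it is `C[N:6]([NH:9]O)[CH:8](C)[CH3:1]`. N6 carries a methyl group, the carbon C8 and the nitrogen N9. C8 holds two methyl groups, and one of them is C1. N9 carries a hydroxyl group and the hydrogen H9. On the product side we draw `C/[N+:6](=[N:9]/O)[CH-:8]C` and, beside it, methane as `[CH4:1]`.

Now we go through the bonds. C8-C1 breaks, so the methyl carbon C1 leaves C8. N9-H9 breaks as well. C1-H9 forms, and that gives the methane. In the drawing of the product that keeps the two nitrogens, N6 bears a formal positive charge and a double bond to N9, while C8 bears a formal negative charge. One molecule goes in and two come out.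

How high is the climb for this molecule itself? We fix our convention once: unless something else is named, an energy here is an electronic energy at ωB97M-V/def2-TZVP on geometries from B3LYP-D3(BJ)/def2-SVP in the gas phase, and a barrier is counted from the minimum at the reactant end of the path. For the step on the board we then have a barrier of 74.3 kcal/mol in electronic energy above the minimum at the reactant end of the path at ωB97M-V/def2-TZVP//B3LYP-D3(BJ)/def2-SVP in the gas phase. Across the whole path the calculation finds a reaction energy of 28.2 kcal/mol in electronic energy between the minima at the two ends of the path at ωB97M-V/def2-TZVP//B3LYP-D3(BJ)/def2-SVP in the gas phase.

Now we step back and ask what we had in hand beforehand. To which class does this step belong, and over which reactions are its numbers counted?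

What makes these reactions one class: C1-H9 forms, C8-C1 and N9-H9 break, and C8-N6 changes its bond order; one reactant molecule; the RGD1 data set, computed anew at B3LYP-D3(BJ)/def2-SVP. Nothing else is shared by rule. The numbers of the class are counted over 30 of the reactions of this class from the RGD1 data set that we have computed anew, each with a path of our own that joins its two ends.

From that set we take our anchor, a median barrier of the class of 74.1 kcal/mol in electronic energy above the minimum at the reactant end of the path. Toward the bottom of the spread stands a 10th-percentile barrier of the class of 63.9 kcal/mol.

What does the card say for our case when our case is taken out of the count? Here the class card's estimate of 74.0 kcal/mol for the barrier in electronic energy above the minimum at the reactant end of the path at ωB97M-V/def2-TZVP//B3LYP-D3(BJ)/def2-SVP in the gas phase, made without this reaction, came out 0.3 kcal/mol too low. How far do we trust such a number in general? Over the set, the card shows a mean absolute error of 8.5 kcal/mol for the card's own estimate of the barrier in electronic energy (the median of the other members), each member left out in turn, and for 13% of the members the left-out estimate lies within two kcal/mol of the calculated barrier.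

The lengths at the saddle point remain. For the transition states of the set we have a 10th-percentile C8-C1 length of 2.13 Å at the transition states of the class, and for the bond to hydrogen a median N9-H9 length of 1.27 Å. How do the card's estimates of length stand beside our own saddle point? For the carbon-carbon bond, the class card's estimate of 2.46 Å for C8-C1 at the transition state, made without this reaction, came out exactly right. For the new bond to hydrogen, the class card's estimate of 1.44 Å for C1-H9 at the transition state, made without this reaction, came out exactly right. For the nitrogen end, the class card's estimate of 1.26 Å for N9-H9 at the transition state, made without this reaction, came out 0.01 Å too short. The optimised saddle point of our own reaction has 1.44 Å for C1-H9 and 2.46 Å for C8-C1 and 1.27 Å for N9-H9 at the transition state.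

One convention is still owed before we speak of progress along the bonds: the bond orders are of Wiberg's kind, in the IAO basis, at B3LYP-D3(BJ)/def2-SVP. Where on the path does the saddle point stand? By that count, the transition state is central. Which of the two breaking bonds has come further there? In our structure, at the transition state, C8-C1 is further along than N9-H9.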